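Three bonds have to change in `C[CH:2](C)[S:6][S@:8](C1CC1)=[O:5]>>C[C:2](C)=[S:6].C1CC1[S:8][OH:5]`: H2-O5 forms, while H2-C2 and S6-S8 break. Read it the way you read any scheme on the bench. On the left stands one molecule, `C[CH:2](C)[S:6][S@@:8](=[O:5])C1CC1`. C2 carries two methyl groups and H2, and it is tied through S6 to S8. S8 holds the cyclopropyl ring and O5. On the right stand two molecules, the thiocarbonyl compound `C[C:2](C)=[S:6]` and the sulfenic acid `[OH:5][S:8]C1CC1`. So H2 has to leave C2 and end up on O5, and the chain comes apart between the two sulfur atoms. S6 starts out bonded to C2 and S8, and on the right it keeps C2 alone. O5 starts out on S8, and on the right it holds both S8 and the former H2. In the drawing, C2-S6 rises to a double bond and S8-O5 drops to a single bond. The cyclopropyl ring has three carbons and comes through unchanged, and the two methyl groups on C2 carry over as well.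

As drawn, from left to right, this step is a syn elimination of a thiosulfinate over five centres, giving a thiocarbonyl compound and a sulfenic acid.

The reacting atoms C2, S6, S8, O5 and H2 form a ring of five atoms at the transition state. A chemist who wants to use this step needs to know what it costs and how the bonds move. From here on, energies are given in electronic energy at B3LYP-D3(BJ)/def2-SVP in the gas phase and a barrier is counted from the minimum at the reactant end of the path, unless something else is named. Also, by bond order is meant the Wiberg bond order in the IAO basis.

The atoms to look at are H2, C2 and O5, with S6 and S8 beside them. 2% of the way along the stretch of the path in which the bonds change, the electronic energy at B3LYP-D3(BJ)/def2-SVP in the gas phase lies 2.3 kcal/mol above the minimum at the reactant end of the path; H2-O5 measures 1.85 Å (bond order 0.07), H2-C2 measures 1.11 Å (0.86), S6-S8 measures 2.32 Å (0.70).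

Where does the transition state lie? The transition state lies at 51% of the stretch of the path in which the bonds change. How high is that point? The climb comes out as an 18.1 kcal/mol barrier in electronic energy above the minimum at the reactant end of the path at B3LYP-D3(BJ)/def2-SVP in the gas phase. Beside it stands a 30.2 kcal/mol barrier in electronic energy above the minimum at the reactant end of the path at ωB97M-V/def2-TZVP//B3LYP-D3(BJ)/def2-SVP in the gas phase.

How far have the forming and breaking bonds come by then? The three forming and breaking bonds have made 53% of their change in bond order at the transition state, on average: by that measure (under 40% early, over 60% late) it is central; where it lies on the way, in per cent of the stretch, is another measure. Do H2-O5 and H2-C2 change together or one after the other? Along the path H2-O5 and H2-C2 change together. H2-O5 and H2-C2 are about equally far along at the transition state. And where does S6-S8 stand in all this? S6-S8 reaches half of its change at 51% of the stretch of the path in which the bonds change. Along the path the bonds change in one stage.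

Now H2-O5, H2-C2 and S6-S8 once more, at the close of the stretch in which they change. 100% of the way along the stretch of the path in which the bonds change, the electronic energy at B3LYP-D3(BJ)/def2-SVP in the gas phase lies 8.5 kcal/mol above the minimum at the reactant end of the path; H2-O5 measures 0.98 Å (bond order 0.81), H2-C2 measures 2.00 Å (0.05), S6-S8 measures 3.01 Å (0.10). The path goes on beyond the point at 100% of that stretch: the energy there is still 7.7 kcal/mol above the minimum at the product end of the path. The step has a reaction energy that comes to 0.8 kcal/mol in electronic energy between the minima at the two ends of the path at B3LYP-D3(BJ)/def2-SVP in the gas phase. A basis as small as def2-SVP describes oxidised sulfur poorly. B3LYP-D3(BJ)/def2-SVP puts this step's reaction energy too low: on the same geometries ωB97M-V/def2-TZVP gives +8.8 kcal/mol.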